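The problem as set: dihydrogen adds to the two carbon ends of a charged cumulene, `O[C:4](O)=[N+:8]=[CH-:6].[H][H]>>O[CH:4](O)[N:8]=[CH2:6]`. How high is the barrier, and which of the changing bonds stand equally far along at the transition state? Bond orders (Wiberg, IAO basis) and IAO charges are ours, at B3LYP-D3(BJ)/def2-SVP on the geometries of the RGD1 data set. The saddle point and the energies are that set's own: electronic energies at B3LYP-D3/TZVP in the gas phase, each side as the set optimised it, each molecule on its own. The set assigned the saddle point to this reaction with a trained classifier, and it reports no path followed from it at a DFT level.

The solution begins with the drawn structures. In the reactant `[CH-:6]=[N+:8]=[C:4](O)O`, C6 bears a formal negative charge and N8 a formal positive one, and C4 carries two hydroxyl groups. In the product `[CH2:6]=[N:8][CH:4](O)O`, C4 has four single bonds and the only double bond drawn lies between N8 and C6. Between these pictures C6-Ha forms, C4-Hb forms and Ha-Hb breaks. The reacting atoms close a ring of five atoms at the transition state.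

What would one anticipate from the structures alone? The forecaster reasoned that C6 would act as the nucleophilic end and would polarise the hydrogen molecule. It reasoned that the hydroxyl groups would temper the electrophilic character of C4, so that the contact of C4 with Hb should remain long at the saddle point. The forecaster thought the dipole very reactive, so the bond between the two hydrogen atoms was expected to be stretched only moderately. The forecaster argued that dihydrogen should nonetheless be a poor partner, since its bond was thought to be strong, and that a real cost of stretching it should remain in the barrier.

The optimised saddle point has 1.69 Å for C6-Ha and 1.84 Å for C4-Hb and 0.86 Å for Ha-Hb at the transition state. On the carbon-hydrogen contact at the dihydroxy carbon, the forecast of 1.60 Å for C4-Hb is 0.24 Å shorter than the calculated value. The forecast of 1.02 Å for Ha-Hb is 0.16 Å longer than the calculated value. How far has each bond changed? In bond-order terms, C6-Ha has made 30% of its change in bond order, and Ha-Hb has made 32% of its change in bond order. For the third bond, C4-Hb has made 22% of its change in bond order.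

Now the energies. The calculation finds a barrier above the separate reactants that comes to 8.7 kcal/mol. Regarding this height, the blind forecast of 24.0 kcal/mol for the barrier lies 15.3 kcal/mol over the calculated value. The product side gives a reaction energy of -63.0 kcal/mol. The way back carries a reverse barrier of 71.7 kcal/mol above the product.

The answer: a barrier of 8.7 kcal/mol above the separate reactants at B3LYP-D3/TZVP; Ha-Hb and C6-Ha equally far along at the transition state.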